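`C[S:9]C.CCC[C@@H:5](C)[Br:8]`

The forecaster pictured S9 attacking C5 from the side opposite Br8 on seeing `C[S:9]C.CCC[C@@H:5](C)[Br:8]>>CCC[C@H:5](C)[S+:9](C)C.[Br-:8]`. The step drawn here, read from left to right, is a bimolecular alkylation of a sulfide by an alkyl halide to a sulfonium salt. Partner A is `C[S:9]C`, which bears S9, and partner B is `CCC[C@@H:5](C)[Br:8]`, which bears C5 and Br8. In the drawing, C5 carries a hydrogen, a methyl group and a propyl group besides the bromine, and S9 carries two methyl groups. S9-C5 forms and C5-Br8 breaks in the same step. Both partners are neutral as drawn, while the right-hand side holds a sulfonium cation and a bromide anion.

A chemist reading this wants three things: how high the climb is, how long the two bonds are at the top, and what the top looks like. The forecaster reasoned that charge would be created along the path. It expected the surrounding medium to pay for those ions only in part. The forecaster expected the secondary carbon at C5 to add to the barrier. The forecaster reasoned that the alkyl groups on C5 would lend a little help to the positive charge there. A large, polarizable sulfur should leave the forming bond long at the transition state. The forecaster reasoned that the sulfur-carbon bond would be long even in the product and longer still at the top of the climb. The forecaster judged bromide a good leaving group and expected C5-Br8 to be stretched there too. Because the ions should cost energy, the transition state should shift toward the product side. The forecaster expected C5-Br8 to be largely broken and S9-C5 substantially formed. The forecaster concluded that the position should be late. The forecaster guessed a number for the barrier and one for each of the two distances, and it expected those distances to be equal.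

Now the calculation. The path runs in one stage, and its saddle point has a single imaginary frequency of 275i cm-1. Of the stretching of the two forming and breaking bonds in the imaginary mode, S9-C5 makes up 56%, and of the stretching of the two forming and breaking bonds in the imaginary mode, C5-Br8 makes up 44%.

How long are the two bonds at the top of the climb? The product holds S9-C5 at 1.87 Å at the product end of the path, and the saddle point holds S9-C5 at 2.72 Å at the transition state. On this distance, the forecast of 2.50 Å for S9-C5 was 0.22 Å too short. The reactant side brings C5-Br8 at 2.03 Å at the reactant end of the path, and the saddle point brings C5-Br8 at 2.72 Å at the transition state. The forecast of 2.50 Å for C5-Br8 was 0.22 Å too short. The three reacting atoms form an angle S9-C5-Br8 of 150° at the transition state.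

Next, where does the charge sit, and how far have the bonds moved? By bond order is meant the Wiberg bond order in the IAO basis, by charge the IAO charge, at B3LYP-D3(BJ)/ma-def2-SVP (with p functions on hydrogen). The calculation places a charge of -0.19 e on Br8 at the reactant end of the path and a charge of -0.72 e on Br8 at the transition state. The optimised structures also show a charge of 0.04 e on S9 at the reactant end of the path and a charge of 0.20 e on S9 at the transition state. The saddle point carries S9-C5 with a bond order of 0.27 and C5-Br8 with a bond order of 0.34. S9-C5 stands at 29% of its change in bond order, and C5-Br8 stands at 63% of its change in bond order. The two forming and breaking bonds have made 46% of their change in bond order on average. The blind forecast that the transition state would be late does not hold: this is a central transition state.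

That leaves the cost of the climb, and here the energies come in. Unless something else is named, an energy here is an electronic energy at ωB97M-V/def2-TZVP on geometries from B3LYP-D3(BJ)/ma-def2-SVP (with p functions on hydrogen) in a conductor-like polarizable continuum model of acetonitrile, and a barrier is counted from the separated molecules; the geometries were optimised in that medium too. What does each partner pay to reach its shape at the top? Partner A asks for 0.1 kcal/mol of electronic energy to distort partner A into its transition-state shape at B3LYP-D3(BJ)/ma-def2-SVP (with p functions on hydrogen) in a conductor-like polarizable continuum model of acetonitrile. Partner B asks for 20.7 kcal/mol of electronic energy to distort partner B into its transition-state shape at B3LYP-D3(BJ)/ma-def2-SVP (with p functions on hydrogen) in a conductor-like polarizable continuum model of acetonitrile. Against these stands an electronic interaction energy of -9.9 kcal/mol between the two distorted partners at the transition state at B3LYP-D3(BJ)/ma-def2-SVP (with p functions on hydrogen) in a conductor-like polarizable continuum model of acetonitrile. Turning to the orbitals, the gap from the HOMO of partner A to the LUMO of partner B at B3LYP-D3(BJ)/ma-def2-SVP (with p functions on hydrogen), 5.6 eV, is smaller than the gap from the HOMO of partner B to the LUMO of partner A at B3LYP-D3(BJ)/ma-def2-SVP (with p functions on hydrogen), 8.1 eV.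

How high is the climb, then? The calculation first offers a 10.8 kcal/mol barrier in electronic energy above the separated molecules at B3LYP-D3(BJ)/ma-def2-SVP (with p functions on hydrogen) in a conductor-like polarizable continuum model of acetonitrile. The second figure for the climb is a 17.9 kcal/mol barrier in electronic energy above the separated molecules at ωB97M-V/def2-TZVP//B3LYP-D3(BJ)/ma-def2-SVP (with p functions on hydrogen) in a conductor-like polarizable continuum model of acetonitrile. The blind forecast of 23.0 kcal/mol for the barrier in electronic energy above the separated molecules at ωB97M-V/def2-TZVP//B3LYP-D3(BJ)/ma-def2-SVP (with p functions on hydrogen) in a conductor-like polarizable continuum model of acetonitrile was 5.1 kcal/mol too high.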